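`C[Si](C)(C)/[CH:1]=[CH:2]/[CH2:8][Si:6](F)(F)F>>C[Si](C)(C)[C@H:1]([CH:2]=[CH2:8])[Si:6](F)(F)F`

`FC(F)(F)c1cccc(/[CH:1]=[CH:2]/[CH2:8][Si:6](F)(F)F)c1>>FC(F)(F)c1cccc([C@@H:1]([CH:2]=[CH2:8])[Si:6](F)(F)F)c1`

The pair shown is made of two reactions of a single class: each time, from left to right as drawn, a 1,3-silyl shift of an allylsilane.

The single change between the two reactions is the group on C1: a trimethylsilyl group in the trimethylsilyl member, a 3-(trifluoromethyl)phenyl group in the 3-(trifluoromethyl)phenyl member. The left-hand side of each reaction has a three-carbon chain, C1, C2 and C8, with a double bond between C1 and C2 and a single bond between C2 and C8. Si6, which bears three fluorine atoms, is attached to the methylene carbon C8, and the varied group is attached to C1, the other end of the chain. On the right-hand side, Si6 is attached to C1, and C8 is the terminal methylene carbon of a vinyl group. The same bonds change in both members. Si6-C1 forms and Si6-C8 breaks. C2-C1 drops to a single bond, and C8-C2 rises to a double bond. On the right-hand side, C1 carries four different substituents, namely hydrogen, Si6, C2 and the varied group, and is a stereocentre. On both sides the varied group stands directly on C1, an atom whose bonds change. On the left-hand side, C2 lies between C1 and C8; on the right-hand side, the group shares C1 with Si6. In the trimethylsilyl member, the silicon atom of the group is bonded to C1. In the 3-(trifluoromethyl)phenyl member, a ring carbon is bonded to C1, and the trifluoromethyl substituent stands in the meta position of the ring, away from the atoms whose bonds change.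

Reactants and products keep the structures optimised at B3LYP-D3(BJ)/def2-SVP, at whichever level their energy is computed; gas phase and electronic energy are common to the four reaction energies; either member's reaction energy is a difference between the reactant and the product, each at its lowest located minimum: right-hand side less left-hand side; two reaction energies within 1.0 kcal/mol of each other are too close to call; otherwise the more negative one is named as the lower.

For the reaction energy at B3LYP-D3(BJ)/def2-SVP the calculation returns -4.1 kcal/mol for the trimethylsilyl member and 6.0 kcal/mol for the 3-(trifluoromethyl)phenyl member: a difference of 10.1 kcal/mol, and the trimethylsilyl member lies lower.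

The trimethylsilyl member's reaction energy at B3LYP-D3(BJ)/def2-TZVP amounts to -1.9 kcal/mol, the 3-(trifluoromethyl)phenyl member's to 7.1 kcal/mol: a difference of 9.0 kcal/mol, and the trimethylsilyl member lies lower.

On paper, the 3-(trifluoromethyl)phenyl member's reaction forwards and the trimethylsilyl member's backwards add up to an exchange, whose energy is the 3-(trifluoromethyl)phenyl member's reaction energy less the trimethylsilyl member's.

On going from B3LYP-D3(BJ)/def2-SVP to B3LYP-D3(BJ)/def2-TZVP the reaction energy of the trimethylsilyl member shifts by +2.2 kcal/mol, the one of the 3-(trifluoromethyl)phenyl member by +1.1 kcal/mol; that takes the difference from +10.1 kcal/mol to +9.0 kcal/mol: a change of 1.1 kcal/mol.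

For 257 counted pairs from 198 reactions of the class, by size, reaction energies shift by 0.5 kcal/mol in the median and differences change by 0.4 kcal/mol; eight in ten differences change by no more than 0.8 kcal/mol; a lower member is named at B3LYP-D3(BJ)/def2-SVP in 145 pairs; at B3LYP-D3(BJ)/def2-TZVP that member stays lower in 117, gives way in none, and the call is too close in 28; the pairs counted for the class include this pair.

For one more pair from the class, the difference at B3LYP-D3(BJ)/def2-SVP is kept as the estimate at B3LYP-D3(BJ)/def2-TZVP, with 0.8 kcal/mol either way covering eight cases out of ten; of the 145 ranked pairs the ranking survives in 117; a difference changes by 0.4 kcal/mol in the median, a reaction energy on its own shifts by 0.5 kcal/mol: more, though not twice as much; agreement between the two settings is counted; the accuracy of either level is a separate matter.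

Held against that rule, this pair's difference changes by 1.1 kcal/mol, outside the rule's 0.8 kcal/mol; at B3LYP-D3(BJ)/def2-SVP as at B3LYP-D3(BJ)/def2-TZVP, the lower reaction energy belongs to the trimethylsilyl member.

How often such an estimate holds was counted on some computed cases of the class; for further cases it may hold less often.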